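Take `O=C[C:5]1([C:3](=O)[N:1]=[N+:2]=[N-:9])CCC1>>[N:9]#[N:2].O=C[C:5]1([N:1]=[C:3]=O)CCC1`: what has to happen at C5-N1, C5-C3 and N1-N2?

As drawn, from left to right, this step is a Curtius rearrangement.

C5-N1 is the new bond on the product side, while C5-C3 and N1-N2 are gone: one bond forms and two break. On the left stands a single molecule, an acyl azide. Its azide chain runs N1, N2, N9, with double bonds drawn at N1-N2 and N2-N9, a formal positive charge on N2 and a formal negative charge on N9. N1 is bonded to the carbonyl carbon C3, and C3 is bonded to C5. This molecule holds a cyclobutane ring. C5 is one of the ring carbons, and it also carries a formyl group. On the right stand two molecules. One is dinitrogen, built from N2 and N9: N2-N9 rises to a triple bond, and neither atom bears a formal charge. The other is an isocyanate. On N1, C5 takes the place of N2, and C3-N1 rises to a double bond. C3 now has N1 and its oxygen as its only partners, each joined by a double bond.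

Both levels are run on one set of geometries, from B3LYP-D3(BJ)/def2-SVP; reaction energies are differences between the separate, relaxed molecules of the two sides; all energies are electronic energies in the gas phase.

This step's reaction energy reads -47.0 kcal/mol at B3LYP-D3(BJ)/def2-SVP and -56.5 kcal/mol at ωB97M-V/def2-TZVP: a shift of -9.5 kcal/mol.

Within the class, over 224 counted steps, shifts run from -9.6 kcal/mol to -8.6 kcal/mol in eight cases of ten, with a median of -9.1 kcal/mol; this step, one of those counted, lies inside that span.

For a further step in this class, its reaction energy at B3LYP-D3(BJ)/def2-SVP less 9.1 kcal/mol stands for the one at ωB97M-V/def2-TZVP; 0.5 kcal/mol is the margin (how far that span reaches from its median); such a margin covers the move from one level to the other and says nothing of the error left at the second.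

Applied to this step, the rule turns -47.0 kcal/mol into -56.1 kcal/mol (less 9.1 kcal/mol), against -56.5 kcal/mol at ωB97M-V/def2-TZVP, 0.4 kcal/mol away, inside the margin.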